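What barrier does this step have, and what margin belongs on a further step of its class? In `C[S@@:4](=O)[O:9][CH2:7][C:6](c1ccc(F)cc1)=[CH2:2]>>C[S@:4](=O)([CH2:2][C:6](c1ccc(F)cc1)=[CH2:7])=[O:9]`, the bond to be made is C2-S4 and the bond to be broken is C7-O9. The step drawn here, read from left to right, is a [2,3] rearrangement of an allyl sulfinate to an allyl sulfone. The reactant `C[S@@:4](=O)[O:9][CH2:7][C:6](c1ccc(F)cc1)=[CH2:2]` has S4 bearing a methyl group, one doubly bonded oxygen and O9, and O9 links S4 to the methylene carbon C7. C7 is bonded to C6, which carries an aryl ring with fluorine para to C6, and C6 is doubly bonded to the methylene end C2. In the same step, C6-C7 rises to a double bond, C2-C6 drops to a single bond and O9-S4 rises to a double bond. At the saddle point the reacting atoms C2, C6, C7, O9 and S4 form a ring of five atoms. The product `C[S@:4](=O)([CH2:2][C:6](c1ccc(F)cc1)=[CH2:7])=[O:9]` has S4 bearing the methyl group, C2 and two doubly bonded oxygens, one of them O9, and C7 is now the methylene end on C6. Measured from the reactant at its lowest located minimum, the two barriers share one level, B3LYP-D3(BJ)/def2-SVP in the gas phase, which also gave geometries and harmonic frequencies; in this class one molecule passes through the saddle point. The energy that vibrations keep at absolute zero, the zero-point energy, differs between starting point and saddle point: that difference is added to the electronic barrier. A correction of -1.4 kcal/mol leads from this step's barrier of 36.9 kcal/mol in electronic energy to 35.5 kcal/mol with zero-point energy. In the 48 steps counted for this class the median correction is -1.1 kcal/mol, four in five from -1.4 kcal/mol to -0.9 kcal/mol; this step's correction lies at the lower end of that range. An estimate for a further step of the class: its electronic barrier with 1.1 kcal/mol taken off, give or take 0.3 kcal/mol; at least four counted steps in five bear that out. 36.9 kcal/mol less 1.1 kcal/mol leaves 35.8 kcal/mol; computed: 35.5 kcal/mol; the gap, 0.3 kcal/mol, lies inside the margin.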